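On seeing the structures, the forecaster thought of an acetyl group that wanders across three carbons. The reaction is `C[C:6](=O)[C:8](=[O:2])/[CH:5]=[CH:7]/N>>C[C:6](=O)[CH:7](N)[CH:5]=[C:8]=[O:2]`. As drawn, the acetyl carbon C6 is attached to the ketone carbon C8 in `C[C:6](=O)[C:8](=[O:2])/[CH:5]=[CH:7]/N` and to the amino-bearing carbon C7 in `C[C:6](=O)[CH:7](N)[CH:5]=[C:8]=[O:2]`. C8-C6 breaks and C6-C7 forms. C8 ends as the middle carbon of a ketene, doubly bonded to both C5 and O2, and the C5-C7 double bond becomes a single bond.

What would have to be known to estimate the climb? The forecaster reasoned that the amino group pushes electron density through the double bond into the carbonyl group at C8, and it reasoned that this conjugation makes the starting compound quite stable. Giving up that conjugation should cost energy. The forecaster judged the product, an isolated ketone plus a ketene, to be the less stable arrangement, so it expected the step to run uphill. The forecaster pictured C6 bridging C8 and C7 in a tight four-membered arrangement. From an uphill shift of a carbon group through such a four-centre arrangement it expected a high barrier.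

And the geometry at the top? The forecaster pictured C6 roughly equidistant from the carbon that it leaves and the carbon that it approaches. Both partial bonds were expected to be of similar length, with the forming one expected slightly longer. The position of the transition state along the path should be central.

Now the calculation, one question at a time. Where does C6 start, and where does it end? The optimised minima have C8-C6 at 1.56 Å at the reactant end of the path and C6-C7 at 1.54 Å at the product end of the path. Four of the five labelled atoms, C6, C7, C5 and C8, form the ring at the transition state, and the bond from C8 to O2 lies outside it.

How long is the new contact at the saddle point? There the geometry has C6-C7 at 2.19 Å at the transition state. On this distance, the forecast of 2.10 Å for C6-C7 is 0.09 Å shorter than the calculated value and counts as a hit.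

How stretched is the old bond at the same point? The saddle point shows C8-C6 at 2.07 Å. The forecast of 2.00 Å for C8-C6 is 0.07 Å shorter than the calculated value and counts as a hit. Setting the two side by side, C8-C6 at the transition state, 2.07 Å, is shorter than C6-C7, 2.19 Å.

Lengths alone leave open how much bonding is left in each contact. A convention is needed for that: bond orders are Wiberg bond orders in the IAO basis and charges are IAO charges, at B3LYP-D3(BJ)/def2-SVP. By that count the migrating carbon has a bond order of 0.31 for C6-C7 at the transition state and a bond order of 0.36 for C8-C6. The chain beneath it has a bond order of 1.52 for C8-C5 and a bond order of 1.11 for C5-C7, and the bond outside the ring comes with a bond order of 1.82 for C8-O2.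

How far has each bond come on its own scale? In the computed bond orders, C6-C7 has made 34% of its change in bond order, and C8-C6 has made 61% of its change in bond order. For the pair, on average the two forming and breaking bonds stand at 47% of their change in bond order. The same analysis yields a synchronicity of 0.71 at the transition state, and along the path the bonds change in one stage. Concerning the place of the saddle point on the path, the blind forecast that the transition state would be central holds: the saddle point is central.

What remains is the energy, and an energy needs its convention: energies are given in electronic energy at ωB97M-V/def2-TZVP//B3LYP-D3(BJ)/def2-SVP in the gas phase, unless something else is named, and a barrier is counted from the minimum at the reactant end of the path. How does the product end compare with the start? The two minima are separated by a reaction energy of 14.3 kcal/mol in electronic energy between the minima at the two ends of the path at ωB97M-V/def2-TZVP//B3LYP-D3(BJ)/def2-SVP in the gas phase. How high is the top, and does the answer depend on the functional? One check yields a barrier in electronic energy above the minimum at the reactant end of the path at B3LYP-D3(BJ)/def2-SVP in the gas phase that comes to 65.2 kcal/mol. A second check has a barrier in electronic energy above the minimum at the reactant end of the path at M06-2X/def2-TZVP//B3LYP-D3(BJ)/def2-SVP in the gas phase that comes to 66.3 kcal/mol. The third value is a barrier in electronic energy above the minimum at the reactant end of the path at ωB97M-V/def2-TZVP//B3LYP-D3(BJ)/def2-SVP in the gas phase that comes to 65.9 kcal/mol. Against that number, the blind forecast of 39.0 kcal/mol for the barrier in electronic energy above the minimum at the reactant end of the path at ωB97M-V/def2-TZVP//B3LYP-D3(BJ)/def2-SVP in the gas phase lies 26.9 kcal/mol under the calculated value.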